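On the board we have `C[C@@:5]1(c2ccco2)[CH:7]=[CH:8][C:9]1=O>>C/[C:5](c1ccco1)=[CH:7]/[CH:8]=[C:9]=O`, and the bond that has to break is C9-C5, with none to be made. C8-C7 drops to a single bond, C9-C8 rises to a double bond, and C7-C5 rises to a double bond. The reactant holds a four-membered ring. C5 carries a methyl group and a furan ring, and C9 carries the carbonyl oxygen. As drawn, from left to right, this step is an electrocyclic ring opening of a cyclobutenone to a vinylketene.

We have one saddle point between two minima, and our question this morning is what we mean by its barrier. How high is it? How far does the number move when we change the kind of energy? What happens when we change the level on the same geometries, and what does a continuum solvent do?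

Let us fix our convention: what follows is electronic energy at ωB97M-V/def2-TZVP on geometries from B3LYP-D3(BJ)/def2-SVP in the gas phase wherever nothing else is named, with each barrier counted from the minimum at the reactant end of the path. On that footing we write down a barrier of 28.7 kcal/mol at ωB97M-V/def2-TZVP//B3LYP-D3(BJ)/def2-SVP in the gas phase, in electronic energy, above the minimum at the reactant end of the path.

Now we walk through the kinds of energy. We begin with the vibrational zero point, and the board gets a barrier of 26.8 kcal/mol at ωB97M-V/def2-TZVP//B3LYP-D3(BJ)/def2-SVP in the gas phase, in electronic energy with zero-point energy, above the minimum at the reactant end of the path. The enthalpy of activation is the enthalpy of the transition state minus the enthalpy of the reactant. Our step has a barrier of 26.9 kcal/mol at ωB97M-V/def2-TZVP//B3LYP-D3(BJ)/def2-SVP in the gas phase, in enthalpy, above the minimum at the reactant end of the path. Then we reach a barrier of 26.5 kcal/mol at ωB97M-V/def2-TZVP//B3LYP-D3(BJ)/def2-SVP in the gas phase, in free energy (harmonic, 1 atm), above the minimum at the reactant end of the path. The treatment of the low modes is the next thing we change, and this brings a barrier of 26.6 kcal/mol at ωB97M-V/def2-TZVP//B3LYP-D3(BJ)/def2-SVP in the gas phase, in free energy (low modes after Grimme, 1 atm), above the minimum at the reactant end of the path. The standard state is our final switch, and we note a barrier of 26.5 kcal/mol at ωB97M-V/def2-TZVP//B3LYP-D3(BJ)/def2-SVP in the gas phase, in free energy (harmonic, 1 M), above the minimum at the reactant end of the path. Beside it goes a barrier of 26.6 kcal/mol at ωB97M-V/def2-TZVP//B3LYP-D3(BJ)/def2-SVP in the gas phase, in free energy (low modes after Grimme, 1 M), above the minimum at the reactant end of the path.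

Now we keep the geometries and swap the functional. The barrier in electronic energy above the minimum at the reactant end of the path in the gas phase, always with the saddle point and the minima on both sides as optimised at B3LYP-D3(BJ)/def2-SVP, comes to 24.1 kcal/mol at B3LYP-D3(BJ)/def2-SVP, 22.6 kcal/mol at B3LYP-D3(BJ)/def2-TZVP, 28.7 kcal/mol at M06-2X/6-31G(d), 25.5 kcal/mol at PBE0-D3(BJ)/def2-TZVP and 28.7 kcal/mol at ωB97M-V/def2-TZVP. How does each compare with the level of the geometries themselves? Taking them in turn, from B3LYP-D3(BJ)/def2-SVP to B3LYP-D3(BJ)/def2-TZVP//B3LYP-D3(BJ)/def2-SVP the barrier, counted from the minimum at the reactant end of the path, falls by 1.5 kcal/mol; both barriers are in electronic energy in the gas phase. For the next one, from B3LYP-D3(BJ)/def2-SVP to M06-2X/6-31G(d)//B3LYP-D3(BJ)/def2-SVP the barrier, counted from the minimum at the reactant end of the path, rises by 4.6 kcal/mol; both barriers are in electronic energy in the gas phase. And for the third, from B3LYP-D3(BJ)/def2-SVP to PBE0-D3(BJ)/def2-TZVP//B3LYP-D3(BJ)/def2-SVP the barrier, counted from the minimum at the reactant end of the path, rises by 1.4 kcal/mol; both barriers are in electronic energy in the gas phase.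

Solvent closes our list. Starting with the polarizable continuum, going from the gas phase to a conductor-like polarizable continuum model of acetonitrile at B3LYP-D3(BJ)/def2-SVP, in electronic energy, raises the barrier, counted from the minimum at the reactant end of the path, by 1.3 kcal/mol. With the second model of that solvent, going from the gas phase to the SMD (solvation model based on density) continuum model of acetonitrile at B3LYP-D3(BJ)/def2-SVP, in electronic energy, raises the barrier, counted from the minimum at the reactant end of the path, by 1.4 kcal/mol. For the other solvent, going from the gas phase to a conductor-like polarizable continuum model of toluene at B3LYP-D3(BJ)/def2-SVP, in electronic energy, moves the barrier, counted from the minimum at the reactant end of the path, by 0.7 kcal/mol, which counts as about the same.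

Where does the step lead? The step has a reaction energy of -5.6 kcal/mol at ωB97M-V/def2-TZVP//B3LYP-D3(BJ)/def2-SVP in the gas phase, in electronic energy, between the minima at the two ends of the path. The step shows a reaction energy of -12.0 kcal/mol at B3LYP-D3(BJ)/def2-SVP in the gas phase, in electronic energy, between the minima at the two ends of the path.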